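For the step `C/[N+:8]([CH2-:2])=[CH:3]/[C:9](C)=[O:7].CC(C)[C:1]#[CH:6]>>CC(C)[C:1]1=[CH:6][CH2:2][N:8](C)[C@@H:3]1[C:9](C)=[O:7]`, which bonds change between which atoms, and what does the calculation give for its barrier?

The step drawn here, read from left to right, is a 1,3-dipolar cycloaddition of an azomethine ylide to an alkyne.

The ylide `[CH2-:2]/[N+:8](C)=[CH:3]\[C:9](C)=[O:7]` has three groups on its nitrogen N8: a methyl group, the methylene end C2, and C3, a carbon that carries one hydrogen and an acetyl group made up of C9, O7 and a methyl group. N8 bears the formal positive charge, C2 bears the formal negative charge, and N8 is double-bonded to C3. The alkyne `[CH:6]#[C:1]C(C)C` has a terminal carbon C6 with one hydrogen and an internal carbon C1 with an isopropyl group. Two bonds form: C3-C1 joins the acetyl-bearing carbon of the ylide to the isopropyl-bearing carbon of the alkyne, and C2-C6 joins the methylene end to the terminal alkyne carbon. C1-C6, a triple bond in the alkyne, is a double bond in the product `C[C:9](=[O:7])[C@@H:3]1[C:1](C(C)C)=[CH:6][CH2:2][N:8]1C`. The double bond between the nitrogen and C3 is a single bond there, and the product has no formal charges. Its five-membered ring runs through C1, C6, C2, N8 and C3, and C3 is a stereocentre drawn with one configuration.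

Nothing was optimised in a solvent model: the gas-phase geometries are kept, and the energy in such a model is computed on them as they are; each barrier stands above the separated molecules; barriers are told in electronic energy, at B3LYP-D3(BJ)/def2-SVP.

This step has a barrier of 3.0 kcal/mol in the gas phase and one of 5.6 kcal/mol in a conductor-like polarizable continuum model of acetonitrile: the change of medium shifts the barrier by +2.6 kcal/mol.

Across the 142 steps counted in this class, the shifts centre on a median of +2.6 kcal/mol, with eight of ten inside +1.8 kcal/mol to +3.2 kcal/mol; this step, itself counted, lies within that span.

For a further step that belongs to this class, the barrier in the conductor-like model of acetonitrile is estimated as the one in the gas phase plus 2.6 kcal/mol; that estimate has a margin of 0.8 kcal/mol, the farthest that the span runs from its median; what the margin covers is the shift's spread among the counted steps, not a model's error.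

For the step at hand, 3.0 kcal/mol plus 2.6 kcal/mol gives 5.6 kcal/mol, the very value computed in the conductor-like model of acetonitrile, to the tenth; with nothing added the gap would be 2.6 kcal/mol.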